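`CC[C:4](=[CH2:5])[CH:3]=[O:8].C1C[CH:9]=[CH:7]1>>CC[C:4]1=[CH:3][O:8][C@@H:9]2CC[C@@H:7]2[CH2:5]1`

`F[C:4](=[CH2:5])[CH:3]=[O:8].C1C[CH:9]=[CH:7]1>>F[C:4]1=[CH:3][O:8][C@@H:9]2CC[C@@H:7]2[CH2:5]1`

As drawn, from left to right, either reaction is a hetero-Diels-Alder reaction of a heterodiene with an alkene.

Same in both reactions: the alkene is cyclobutene, a four-membered ring with one double bond, C7-C9. The heterodiene is an unsaturated aldehyde: methylene end C5 double-bonded to C4, C4 singly bonded to the aldehyde carbon C3, and C3 double-bonded to the oxygen O8. Two bonds form, and I need to keep the pairing straight: C5-C7 joins the methylene end to one alkene carbon, and O8-C9 joins the aldehyde oxygen to the other. No atom-to-atom connection breaks outright. Going by the drawings, C5-C4, C3-O8 and C7-C9 each drop to a single bond, and C4-C3 rises to a double bond. The one thing that differs is the group on C4: an ethyl group in the ethyl member, a fluorine atom in the fluoro member. C4 takes neither new bond itself; it stands directly next to C5, which does. Each product has two rings: a six-membered ring of O8, C3, C4, C5, C7 and C9, fused to the four-membered ring through the shared C7-C9 bond. The double bond of the six-membered ring is C4-C3, with O8 on C3.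

Which barrier is the lower is said only for gaps over 1.0 kcal/mol; the numbers compared are barriers at B3LYP-D3(BJ)/def2-SVP in the gas phase; each structure is optimised at B3LYP-D3(BJ)/def2-SVP, and the harmonic frequencies are computed on it at the same level; either member's barrier starts from the separated molecules; the free energies are for 298.15 K, each molecule taken as an ideal gas at 1 atm; at the saddle point the two molecules move as one: of two molecules' translation and rotation only one molecule's is left, and the free energy counts that loss where the electronic energy does not.

In electronic energy, the ethyl member has a barrier of 16.7 kcal/mol and the fluoro member one of 14.5 kcal/mol; the gap is 2.2 kcal/mol, and the lower barrier is the fluoro member's.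

In free energy the calculation gives 30.4 kcal/mol for the ethyl member and 28.6 kcal/mol for the fluoro member, a gap of 1.8 kcal/mol with the fluoro member as the lower.

Between electronic energy and free energy the two barriers move by +13.7 kcal/mol (the ethyl member) and +14.1 kcal/mol (the fluoro member): the gap (the fluoro member's barrier less the ethyl member's) goes from -2.2 kcal/mol to -1.8 kcal/mol and so moves by 0.4 kcal/mol.

Over 110 counted pairs, made of 138 reactions of this class, a barrier's move has a median size of 14.5 kcal/mol, a gap's move one of 0.2 kcal/mol, and eight of ten gaps move by no more than 0.4 kcal/mol; of the 65 pairs whose gap is called in electronic energy, the order is kept in free energy by 64, turned round by none and too close to call for 1; this pair is one of those counted.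

With a further pair of the class in view, carry the gap over from electronic energy to free energy unchanged and allow 0.4 kcal/mol, which covers eight cases of ten; a single barrier is another matter: its median move, 14.5 kcal/mol, is at least twice the gap's, 0.2 kcal/mol; these numbers are on the change of the kind of energy alone, not on how true the harmonic treatment is.

This pair's gap moves by 0.4 kcal/mol, within the 0.4 kcal/mol that eight of ten keep; and the order stands: the lower barrier is the fluoro member's in electronic energy and in free energy.

How often such an estimate holds was counted on some computed cases of the class; for further cases it may hold less often.

The electronic barriers are better taken from ωB97M-V/def2-TZVP, which on the same geometries gives 23.2 kcal/mol for the ethyl member and 21.6 kcal/mol for the fluoro member.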